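`C[N:2]=[N+:7]=[N-:5].CC[C:9](C(=O)OC)=[CH2:6]>>CC[C@:9]1(C(=O)OC)[N:2](C)[N:7]=[N:5][CH2:6]1`

`C[N:2]=[N+:7]=[N-:5].COC(=O)[C:9](CO)=[CH2:6]>>COC(=O)[C@@:9]1(CO)[N:2](C)[N:7]=[N:5][CH2:6]1`

The pair shown is made of two reactions of a single class: from left to right as drawn, a 1,3-dipolar cycloaddition of an azide to an alkene each time.

Both reactions start from the same azide, methyl azide, a chain N2-N7-N5 with the methyl on N2. Its partner in each case is an alkene with a methylene end, C6, double-bonded to C9, and C9 carries a methyl ester group. So the left-hand side is two separate molecules. The right-hand side is one molecule, a five-membered ring running N2, N7, N5, C6, C9. Two bonds are new on the right-hand side, N2-C9 and N5-C6, and they are the same two in both reactions. Nothing is broken away from either molecule, yet N2-N7 drops to a single bond, and so does C9-C6. The plus and minus charges drawn on N7 and N5 are gone as well.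

The one group that is changed sits on C9. The ethyl member has an ethyl group there; the hydroxymethyl member has a hydroxymethyl group, a carbon with a hydroxyl group on it. On the left-hand side that group stands on the alkene carbon C9; on the right-hand side it stands on the ring carbon C9, bonded to N2 and C6. It sits directly on an atom whose bonds change, and the oxygen of the hydroxymethyl member lies one carbon further off.

Which member has the lower, that is the more negative, reaction energy is said only for differences above 1.0 kcal/mol; neither kind of energy has structures of its own: structures and harmonic frequencies are those of B3LYP-D3(BJ)/def2-SVP; for both members the reaction energy is taken between the separate, relaxed molecules of the two sides, right-hand side less left-hand side; the level B3LYP-D3(BJ)/def2-SVP and the gas phase are common to the four reaction energies; in the free energies the temperature is 298.15 K and each molecule is an ideal gas at 1 atm; a product that is one molecule has less free motion than the two reactants had, and only the free energy counts that loss of entropy.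

In electronic energy, -26.0 kcal/mol is computed as the reaction energy of the ethyl member, -28.8 kcal/mol as that of the hydroxymethyl member: a difference of 2.8 kcal/mol, and the hydroxymethyl member lies lower.

The reaction energies in free energy are -9.4 kcal/mol (the ethyl member) and -11.4 kcal/mol (the hydroxymethyl member): a difference of 2.0 kcal/mol, and the hydroxymethyl member lies lower.

On paper, the hydroxymethyl member's reaction forwards and the ethyl member's backwards add up to an exchange, whose energy is the hydroxymethyl member's reaction energy less the ethyl member's.

On going from electronic energy to free energy the reaction energy of the ethyl member shifts by +16.6 kcal/mol, the one of the hydroxymethyl member by +17.4 kcal/mol; the difference reads -2.8 kcal/mol in electronic energy and -2.0 kcal/mol in free energy and so changes by 0.8 kcal/mol.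

In this class, where 490 pairs of 505 reactions are counted, signs aside, the median is 17.6 kcal/mol for a reaction energy's shift and 0.4 kcal/mol for a difference's change, and 0.7 kcal/mol bounds the change in eight pairs out of ten; 350 pairs can be ranked in electronic energy, and in free energy the ranking is unchanged in 320, reversed in 1 and lost, as too close, in 29; this pair is part of that count.

For one more pair from the class, take the difference in free energy to be its value in electronic energy: within 0.7 kcal/mol of that value eight times out of ten; of the 350 ranked pairs the ranking survives in 320; the 0.4 kcal/mol of a difference compares with 17.6 kcal/mol for a reaction energy on its own: at least double; what is measured is the change of the kind of energy, not the error of the harmonic treatment.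

This pair's own difference changes by 0.8 kcal/mol between the two settings, outside the rule's 0.7 kcal/mol; the ranking is the same both times: the hydroxymethyl member lies lower in electronic energy and in free energy.

How often such an estimate holds was counted on some computed cases of the class; for further cases it may hold less often.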